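The forecaster's first thought on seeing `[N:5]1(CC=C(c2ccc(cc2)Cl)CC1)C[C@@H](O)COc1ccc(Cl)cc1.C([CH2:7][Cl:8])(NC)=O>>CNC(=O)[CH2:7][N@+:5]1(C[C@@H](O)COc2ccc(Cl)cc2)CC=C(c2ccc(Cl)cc2)CC1.[Cl-:8]` was that charge would have to be pulled apart, because a neutral amine should end up as an ammonium cation beside a chloride anion.

As drawn, the step is an SN2 attack on an alkyl halide by a tertiary amine.

The substrate has a ring nitrogen, N5, with three carbon neighbours, one of them on a side chain that holds a hydroxyl group and a chlorophenoxy group. The chloroacetamide has C7 between the amide carbonyl and Cl8. In the product N5 has four carbon neighbours and a formal positive charge, and Cl8 is a chloride ion. The N5-C7 bond forms and C7-Cl8 breaks.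

The forecaster argued that the growing charges would find help only from the molecules themselves. That cost was expected to weigh on the barrier. Several features should soften it. The forecaster thought the amide carbonyl would make C7 easier to attack. It reasoned that the amide hydrogen and perhaps the hydroxyl group could lean towards the departing chloride. N5 and its side chain were expected to cost something at the five-coordinate carbon. Joining two molecules into one should add a further free-energy penalty to the electronic barrier. For the lengths, the forecaster reasoned that separating the charges would demand a clear stretch of C7-Cl8. N5-C7 was expected to stay longer than its final length at the transition state.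

Both geometries and energies stem from OrbMol v2 (a neural network potential). Values are gas-phase free energy (low modes treated after Grimme, at 298 K and 1 atm), measured from the separate molecules, except where stated.

The calculation gives this displacement a 36.2 kcal/mol barrier. The blind forecast of 28.0 kcal/mol for the barrier lay 8.2 kcal/mol too low. The path was followed from one starting conformer.

Now the look of the saddle point. Wiberg bond orders and charges are from GFN2-xTB. The two changing bonds show an N5-C7 bond order of 0.39 in the transition structure and a C7-Cl8 bond order of 0.46. The geometry at C7 has an angle N5-C7-Cl8 of 170° at the saddle.

The leaving chlorine comes next: the chloroacetamide shows a C7-Cl8 separation of 1.79 Å in the path's first minimum, set beside a C7-Cl8 distance of 2.36 Å in the transition state. The guess of 2.35 Å for C7-Cl8 ended up 0.01 Å too short.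

The bond to the incoming nitrogen appears as N5-C7 measuring 1.51 Å at the path's product end and as N5-C7 measuring 1.98 Å at the transition state. The guess of 2.02 Å for N5-C7 ended up 0.04 Å too long. The potential imitates ωB97M-V in def2-TZVPD.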